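Question: follow the step `CCOc1cc[c:4]([N:2]=[N+:7]=[N-:3])[n:1]c1>>CCOc1cc[c:4]2[n:2][n:7][n:3][n:1]2c1` along its path, from the reactant end to the product end, and state where the transition state lies, how high the barrier is and what the reaction energy is.

Answer: one bond has to be made, N1-N3, and as drawn none has to be broken. N1 is the nitrogen of the six-membered ring. C4, its neighbour in that ring, carries the chain N2, N7, N3, with the formal plus charge on N7 and the formal minus charge on N3. C4-N2 is drawn as a single bond and N7-N3 as a double bond. Once N1-N3 closes, the atoms C4, N2, N7, N3 and N1 stand in one ring. The product `CCOc1ccc2nnnn2c1` has a five-membered ring fused to the six-membered ring, and its drawn structure carries no formal charges. The ethoxy group stands on the six-membered ring in both structures and takes part in none of the bond changes.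

Bond orders are Wiberg bond orders in the IAO basis. By that measure C4-N2 goes up in order and N7-N3 goes down in order, alongside the new bond N1-N3.

As drawn, from left to right, this step is an azide-tetrazole ring closure.

Several things are open. How far apart do N1 and N3 stand along the path? Where, in the stretch in which the bonds change, does the transition state lie? How high is the barrier? In how many stages do the bonds change? And how do the two ends of the path compare in energy?

For the answers, energies are given in electronic energy at B3LYP-D3(BJ)/def2-SVP in the gas phase, unless something else is named, and a barrier is counted from the minimum at the reactant end of the path.

The atoms to watch on the way are N1 and N3, the pair that the new bond joins. In the calculation, 3% into the stretch of the path in which the bonds change, the electronic energy at B3LYP-D3(BJ)/def2-SVP in the gas phase stands at 14.5 kcal/mol above the minimum at the reactant end of the path; N1-N3 is 2.44 Å long (bond order 0.10).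

The next place to look at is the saddle point. The transition state comes at 48% of the stretch of the path in which the bonds change. Judged by how far the bond changes have come, the transition state is early.

The height of that saddle point is the barrier of the step. The climb amounts to a 20.9 kcal/mol barrier in electronic energy above the minimum at the reactant end of the path at B3LYP-D3(BJ)/def2-SVP in the gas phase. Beside it stands a 20.2 kcal/mol barrier in electronic energy above the minimum at the reactant end of the path at ωB97M-V/def2-TZVP//B3LYP-D3(BJ)/def2-SVP in the gas phase.

Now the course of the bond changes as a whole. Along the path the bonds change in one stage. For the new bond, N1-N3 is half changed at 60% of the stretch of the path in which the bonds change.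

The gap between the same two nitrogen atoms is the thing to look at once more, now at the far edge of the stretch. 99% into the stretch of the path in which the bonds change, the electronic energy at B3LYP-D3(BJ)/def2-SVP in the gas phase stands at 5.3 kcal/mol above the minimum at the reactant end of the path; N1-N3 is 1.42 Å long (bond order 1.12).

At 99% of that stretch the path is not yet at its end: the energy there lies 4.3 kcal/mol above the minimum at the product end of the path. The calculation gives a 1.0 kcal/mol reaction energy in electronic energy between the minima at the two ends of the path at B3LYP-D3(BJ)/def2-SVP in the gas phase. This step's reaction energy is better taken from ωB97M-V/def2-TZVP, which on the same geometries gives -5.2 kcal/mol. In electronic energy the step is therefore downhill, not uphill.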